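In the step `[H]/N=[C:9](\C)[N:1](N)[CH:5]=[O:4]>>[H]/N=[C:9](\C)[O:4]/[CH:5]=[N:1]/N`, a methyl group and an imine nitrogen sit on C9, an amino group sits on N1, and a hydrogen and O4 sit on C5. A carbon-oxygen bond forms, a carbon-nitrogen bond breaks, a carbon-nitrogen single bond becomes a double bond and a carbon-oxygen double bond becomes a single bond: this step and the other members of its class, steps that start from one molecule, taken from two public data sets and computed anew, share this pattern of bonds. The sorting looks at the changing bonds and at which of them share an atom, at nothing beyond in the molecule; the members hold up to 10 non-hydrogen atoms.

How are the reacting atoms linked in the reactant? It is one open-chain molecule. N1 joins C5 and C9 by single bonds, and C5 carries O4 by a double bond. The chain O4, C5, N1, C9 runs through all four reacting atoms, with O4 and C9 at its two ends, three bonds apart.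

Which bonds change? C9 takes O4 as a new partner: C9-O4 forms and N1-C9 breaks. In the same step, N1-C5 rises to a double bond and C5-O4 drops to a single bond.

What shape do the reacting atoms take at the saddle point? They form a ring of four atoms: C9, N1, C5 and O4.

What is new in the product? O4 now links C9 and C5 by single bonds, C5 bears a double bond to N1, and N1 has the amino group as its one other neighbour.

Geometries from B3LYP-D3(BJ)/def2-SVP; on them electronic energies in the gas phase, barriers from the minimum at the reactant end of the path. Between M06-2X/def2-TZVP and ωB97M-V/def2-TZVP this step's barrier moves by -2.3 kcal/mol: from 61.1 kcal/mol to 58.8 kcal/mol. Its class, 122 steps computed alike, has a median of -2.3 kcal/mol for that change, with eight of ten from -3.6 kcal/mol to -1.6 kcal/mol: this step lies inside that span. An estimate for a next step of the class computed alike: its barrier at M06-2X/def2-TZVP and the class's median on top, 1.3 kcal/mol either way, for the barrier at ωB97M-V/def2-TZVP; eight of ten or more of the counted steps bear that out. With nothing added this step's barriers at M06-2X/def2-TZVP and at ωB97M-V/def2-TZVP lie 2.3 kcal/mol apart; adding the median gives 58.8 kcal/mol and leaves 0.0 kcal/mol: within the allowance. This step is itself among the 122 steps counted.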